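What I look at first is what hangs on each reacting atom, and the drawing tells me that: `COC(=O)[C:8]#[N+:6][S-:4].C[C:1](C)=[CH:3]C=O>>COC(=O)[C:8]1=[N:6][S:4][C@H:3](C=O)[C:1]1(C)C`. On the left, C8 carries a methyl ester group and is joined by a triple bond to N6. N6 bears the formal plus charge and carries S4, which bears the formal minus charge. On the other partner, the double bond runs between C1 and C3. C1 has two methyl groups on it, while C3 has one hydrogen and the aldehyde group. On the right, two new bonds have appeared, C8-C1 and S4-C3. The C1-C3 bond drops to a single bond, and the C8-N6 bond is drawn double in the product. The product ring has five atoms: C8, N6, S4, C3 and C1, with the ester still on C8 and the aldehyde still on C3.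

The step drawn here, read from left to right, is a 1,3-dipolar cycloaddition of a nitrile sulfide to an alkene.

The saddle point for this step and the minima on both sides were optimised at B3LYP-D3(BJ)/def2-SVP. Single points at M06-2X/def2-TZVP and ωB97M-V/def2-TZVP were then taken on those geometries. Two plain questions come with that. How high is the barrier at each of these levels? And how much does the figure differ from one level to another?

The level is B3LYP-D3(BJ)/def2-SVP in the gas phase and the energies are given in electronic energy, unless something else is named; a barrier is counted from the separated molecules.

Take the differences ahead of the barriers. Set against B3LYP-D3(BJ)/def2-SVP, M06-2X/def2-TZVP//B3LYP-D3(BJ)/def2-SVP raises the barrier, counted from the separated molecules, by 6.0 kcal/mol, both in electronic energy in the gas phase. Next, set against B3LYP-D3(BJ)/def2-SVP, ωB97M-V/def2-TZVP//B3LYP-D3(BJ)/def2-SVP raises the barrier, counted from the separated molecules, by 4.8 kcal/mol, both in electronic energy in the gas phase.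

Now the barriers themselves. With the saddle point and the minima on both sides kept as optimised at B3LYP-D3(BJ)/def2-SVP, the barrier in electronic energy above the separated molecules in the gas phase comes to 3.6 kcal/mol at B3LYP-D3(BJ)/def2-SVP, 9.6 kcal/mol at M06-2X/def2-TZVP and 8.4 kcal/mol at ωB97M-V/def2-TZVP.

What does the ring product come to, set against the two starting molecules? The calculation puts the whole step at a reaction energy of -41.6 kcal/mol in electronic energy between the separate, relaxed molecules of the two sides at B3LYP-D3(BJ)/def2-SVP in the gas phase. Next comes a reaction energy of -48.2 kcal/mol in electronic energy between the separate, relaxed molecules of the two sides at M06-2X/def2-TZVP//B3LYP-D3(BJ)/def2-SVP in the gas phase. The last figure for the step is a reaction energy of -53.7 kcal/mol in electronic energy between the separate, relaxed molecules of the two sides at ωB97M-V/def2-TZVP//B3LYP-D3(BJ)/def2-SVP in the gas phase.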